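What could the forecaster see, and what not? It had the structures, the bonds that change, the level, the medium and the question asked. It had no number of the calculation. The reaction as drawn is `O=c1c2c(n(c(n1C)=O)C)N([C@@H](N2CC=C)N/N=C/c1c(cc(cc1)O)O)[C:4](=[O:8])[O:7][C:6](C)(C)[CH3:1]>>[OH:8][C:4](N1c2c(c(n(C)c(n2C)=O)=O)N(CC=C)[C@H]1N/N=C/c1c(O)cc(O)cc1)=[O:7].C[C:6](=[CH2:1])C`. Read left to right, the step is a loss of isobutene from a tert-butyl carbamate. In the reactant, O7 joins C4 to the tertiary carbon C6, C4 bears a double bond to O8, and H1 sits on the methyl carbon C1. In the products, the former H1 sits on O8, and C6 is double-bonded to C1. Three bonds are marked as forming or breaking: O8-H1 forms, while O7-C6 and C1-H1 break.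

What has to be known about the energy? The forecaster pictured the transition state as an ion pair, with a tert-butyl cation-like fragment against a carbamate-like anion. The forecaster reasoned that the nitrogen on C4 should make O8 more basic. It argued that the lone pair of this nitrogen would be partly drawn into the electron-poor ring. It thought that O8 would then be somewhat less basic and that the carbamate would be a better leaving group. The forecaster judged that these effects would largely offset each other. It reasoned that the gas phase would offer no charge stabilisation, and it guessed a barrier from there.

What has to be known about the hydrogen? The forecaster expected H1 to sit near the middle of its transfer. It reasoned that the oxygen would be a strong base and the methyl group very acidic, so that the transfer should be fairly advanced. It guessed one length for C1-H1 and another for O8-H1.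

How high does the barrier lie, then? Geometries and energies are those of a neural network potential, OrbMol v2. The potential was fitted to ωB97M-V with def2-TZVPD. Each electronic energy carries a correction from a small network taught on similar steps at the potential's target DFT level. Gas-phase electronic energy is meant, measured from the starting minimum. The computed step has a 39.5 kcal/mol barrier. The blind guess of 39.0 kcal/mol for the barrier turned out 0.5 kcal/mol too low. The barrier comes from a single starting conformer.

And what does the product side cost? The step comes with a reaction energy of 11.7 kcal/mol, between the two end minima, where the products remain together as one complex.

Now the structure at the saddle point, beginning with the bond to the tertiary carbon. The optimised reactant has O7-C6 of length 1.47 Å at the reactant end of the path, and the saddle point has O7-C6 at 2.26 Å at the saddle point.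

What can be said of the other bonds there? In the product, C4 bears a double bond to O7 and a single bond to O8. GFN2-xTB yielded the bond orders, of Wiberg's kind. The saddle point has O7-C6 with a bond order of 0.16 at the saddle, beside C4-O7 with a bond order of 1.46 and C4-O8 with a bond order of 1.38. The carbon pair of the new alkene shows C6-C1 with a bond order of 1.36. The two bonds to the moving hydrogen show C1-H1 with a bond order of 0.56 and O8-H1 with a bond order of 0.25.

Where exactly does H1 stand? On the carbon side, the reactant has a C1-H1 separation of 1.09 Å at the reactant end, and the saddle point has C1-H1 measuring 1.24 Å at the saddle. The forecast of 1.30 Å for C1-H1 ended up 0.06 Å too long.

What remains is the oxygen side. The product has O8-H1 measuring 0.98 Å at the product end of the path, and the saddle point has O8-H1 of length 1.44 Å at the saddle point. The guess of 1.32 Å for O8-H1 was 0.12 Å too short. The electronic energies hold no zero-point energy, while a hydrogen moves in this step.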